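A: How high is the barrier in this step?

B: Take the drawing first: `[Rh+2:3]<-1<-2<-3<-4(<-[c]5(C)[c]1(C)[c]2(C)[c-]3(C)[c]45C)(<-[n:6]1c(-c2[cH:5]c(-c3nocc3)n(Cc3ccccc3)n2)ncc(F)c1[OH:1])[O:4]C(C)=[O:2]>>[Rh+2:3]<-1<-2<-3<-4<-5([c:5]6c(nn(Cc7ccccc7)c6-c6ccon6)-c6[n:6]5c(c(cn6)F)[OH:1])(<-[O:4]=C([OH:2])C)<-[c-]5(C)[c]1(C)[c]2([c]4(C)[c]35C)C`. The geometries and energies rest on a neural network potential, OrbMol v2.

A: What sits on the metal, and where is the reacting carbon?

B: The ligands on Rh3 at the start include pentamethylcyclopentadienyl and acetate. The acetate holds through O4, and N6 lies in the fluorinated pyrimidine ring, beside the carbon with the hydroxyl. C5 is the pyrazole ring carbon carrying H5, and that pyrazole also bears the isoxazole and the benzyl group. At the start C5 is within reach of Rh3, a contact that is not drawn. The start is the form with one carboxylate arm free, and the cost of reaching it from the chelate is not counted. The system bears a single positive charge overall, and no counterion was included.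

A: What happens at C5?

B: What happens here is a carbon-hydrogen cleavage at rhodium in which a bound carboxylate takes the hydrogen. As drawn, Rh3-C5 and H5-O2 form, and C5-H5 breaks.

A: How did the blind forecast run?

B: The forecaster had the drawing, the type of step and a note on the start, and no number. It reasoned that C5 already touched the cationic metal and no ligand had to leave first, which kept the barrier moderate, with O2 swinging towards H5 for a concerted, ion-pair-like transfer. It judged that the electron-rich pyrazole could donate to rhodium, while the isoxazole and the fluorinated pyrimidine withdrew some density and the crowded surroundings added strain. It counted a small cost for bringing the two heteroaryl rings into line in the new chelate. It thought the hydroxyl beside N6 probably hydrogen-bonded to the acetate at the start, and that distorting this contact pushed its estimate up a little. It pictured the proton roughly shared between C5 and O2 at the saddle, with the forming metal-carbon bond only a little longer than its final length. For the end it weighed the strong rhodium-aryl bond against the lost metal-carboxylate interaction and settled on a step just uphill.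

A: What did the calculation find?

B: OrbMol v2 approximates ωB97M-V/def2-TZVPD; a small network trained at that level on similar steps corrected its electronic energies. The electronic energies include no zero-point energy, while a hydrogen moves in this step. Numbers mean gas-phase electronic energy, counted from the starting form. The computation gives a barrier of 13.3 kcal/mol. The barrier is that of a single starting conformer. The forecast of 15.0 kcal/mol for the barrier ended up 1.7 kcal/mol too high. Counted from the start, the final form is 3.9 kcal/mol higher. On the end minus the start the forecaster offered 3.0 kcal/mol, which is 0.9 kcal/mol too low. The profile carries 9.4 kcal/mol for the reverse step.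

A: What does the transition state look like?

B: Rh3-C5 goes from 2.50 Å in the first minimum to 2.20 Å in the transition structure and to 2.05 Å in the second minimum. On Rh3-C5 at the saddle the forecaster said 2.24 Å, which is 0.04 Å too long. C5-H5 moves from 1.09 Å in the first minimum to 1.38 Å at the saddle. On C5-H5 in the transition state the forecaster named 1.36 Å, which is 0.02 Å too short. H5-O2 is 1.28 Å in the transition structure and 0.99 Å in the second minimum. At the saddle point the angle C5-H5-O2 comes to 171°.

A: What do the other atoms around the metal do?

B: Rh3-N6 is 2.16 Å in the first minimum, 2.13 Å at the saddle and 2.14 Å in the second minimum. In the first minimum Rh3-O4 is 2.09 Å, at the transition state 2.13 Å, in the second minimum 2.18 Å. The angle N6-Rh3-C5 is 77° at the transition state and 77° in the second minimum. The angle O4-Rh3-C5 is 100° at the saddle.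

A: And the hydroxyl beside N6?

B: H1···O4 goes from 1.7 Å in the first minimum to 1.9 Å at the saddle point and to 2.4 Å in the second minimum.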